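`FC(F)(F)/[C:1](=[CH:2]/[C:5](c1ccoc1)=[O:8])[O:7][SiH3:3]`

The drawn reactant carries a trifluoromethyl group on C1 and a furan ring on C5, with C2 between the two. C1 also bears O7, which holds the silyl group through Si3, and C5 bears the carbonyl oxygen O8. The reaction as drawn is `FC(F)(F)/[C:1](=[CH:2]/[C:5](c1ccoc1)=[O:8])[O:7][SiH3:3]>>FC(F)(F)[C:1](/[CH:2]=[C:5](/c1ccoc1)[O:8][SiH3:3])=[O:7]`. The step drawn here, read from left to right, is a 1,5-shift of a silyl group between the two oxygens of a silyl enol ether of a 1,3-dicarbonyl compound.

Which bonds must change? O8-Si3 forms and O7-Si3 breaks. In the drawing, C1-O7 rises to a double bond, O8-C5 drops to a single bond, C5-C2 rises to a double bond and C2-C1 drops to a single bond.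

What would one expect from these structures? The forecaster pictured a cyclic arrangement with silicon bound to both oxygens at once. It reasoned that silicon would tolerate five-coordination well. It expected a single transition state and no intermediate. The main cost should be the partial loss of the strong silicon-oxygen bond and the reorganisation of the pi system, and the forecaster guessed a barrier from that cost.

Which end should the transition state resemble? The forecaster reasoned that a carbonyl beside the furan ring would be stabilised, and that a carbonyl beside the trifluoromethyl group would be destabilised. It concluded that the product should be somewhat less stable than the reactant. The transition state should then lie toward the product side, a late one. The forecaster argued that silicon would expand its coordination readily, and it expected O8-Si3 to begin changing before O7-Si3.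

Now the path, with O8, Si3 and O7 as the atoms to follow. The level is B3LYP-D3(BJ)/def2-SVP in the gas phase and the energies are given in electronic energy, unless something else is named; a barrier is counted from the minimum at the reactant end of the path. By bond order is meant the Wiberg bond order in the IAO basis, by charge the IAO charge. At 24% of the stretch of the path in which the bonds change the electronic energy at B3LYP-D3(BJ)/def2-SVP in the gas phase is 1.9 kcal/mol above the minimum at the reactant end of the path, with O8-Si3 at 2.11 Å (bond order 0.27), O7-Si3 at 1.78 Å (0.62).

Where does the transition state lie? The transition state lies at 51% of the stretch of the path in which the bonds change. For O8-Si3 and O7-Si3, at 51% of the stretch of the path in which the bonds change the electronic energy at B3LYP-D3(BJ)/def2-SVP in the gas phase is 5.7 kcal/mol above the minimum at the reactant end of the path, with O8-Si3 at 1.91 Å (bond order 0.47), O7-Si3 at 1.91 Å (0.46). At 51% of that stretch the path is not yet at its end: the energy there lies 5.7 kcal/mol above the minimum at the product end of the path. The step has a reaction energy of 0.0 kcal/mol in electronic energy between the minima at the two ends of the path at B3LYP-D3(BJ)/def2-SVP in the gas phase.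

How high is the barrier? The calculation finds a barrier of 6.3 kcal/mol in electronic energy above the minimum at the reactant end of the path at ωB97M-V/def2-TZVP//B3LYP-D3(BJ)/def2-SVP in the gas phase. Beside it stands a barrier of 5.7 kcal/mol in electronic energy above the minimum at the reactant end of the path at B3LYP-D3(BJ)/def2-SVP in the gas phase. The blind forecast of 18.0 kcal/mol for the barrier in electronic energy above the minimum at the reactant end of the path at B3LYP-D3(BJ)/def2-SVP in the gas phase was 12.3 kcal/mol too high.

What of the position of the transition state? The blind forecast that the transition state would be late does not hold: judged by how far the bond changes have come at the transition state, 50% on average (under 40% early, over 60% late), the transition state is central; the per cent of the stretch says where it lies on the way, which is another measure.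

Do O8-Si3 and O7-Si3 change together or one after the other? The blind forecast that O8-Si3 would change before O7-Si3 along the path stays open: the calculation does not settle it.

Now the shape of the path. The forecast that the path would run in one stage holds: the path has a single stage.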